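Look with me at the drawing before anything else: `Clc1ccccc1[N:6]=[N+:9]=[N-:8].c1cc([C:4]#[CH:2])co1>>Clc1ccccc1-[n:6]1[n:9][n:8][c:4](-c2ccoc2)[cH:2]1`. Start with the nitrogen chain on the left. N6 carries a benzene ring, and that ring has a chlorine on the carbon next to the one bonded to N6. N9 sits in the middle of the chain, and N8 is its open end. What about the molecule on the right? C2 is the end of the carbon-carbon triple bond and carries one hydrogen, while C4 carries a furan ring through a ring carbon that is not next to the oxygen.

The step drawn here, read from left to right, is a 1,3-dipolar cycloaddition of an azide to an alkyne. Partner A is `[N-:8]=[N+:9]=[N:6]c1ccccc1Cl`, which bears N6, N8 and N9, and partner B is `[CH:2]#[C:4]c1ccoc1`, which bears C2 and C4.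

Which bonds must form? You can count two: N6-C2 and N8-C4. Each joins an end of the nitrogen chain to a carbon of the triple bond. The product has N6, N9, N8, C4 and C2 in one ring.

What would you say from the structures alone? The chlorinated ring should draw density from the azide, and the furan ring should push density into the alkyne. The forecaster reasoned that the alkyne would feed electrons into the azide. The forecaster concluded that N8 on C4 would be the electronically poorer pairing. The forecaster argued that this imperfect match would push the barrier up a little. The forecaster reasoned that C2 would be the easier carbon to reach and, mistakenly, that the aryl group would make N6 the more electrophilic nitrogen; in an azide the electrophilic end is the terminal nitrogen, here N8. The forecaster expected N6-C2 to be the shorter forming bond at the transition state, and it expected N6-C2 to be further along than N8-C4.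

Now go to the saddle point. How long are the forming bonds there? The optimised structure has 2.17 Å for N6-C2 and 2.19 Å for N8-C4 at the transition state. The forecast of 2.15 Å for N6-C2 is 0.02 Å shorter than the calculated value and counts as a hit. Turning to the carbon that bears the furan ring, the forecast of 2.30 Å for N8-C4 is 0.11 Å longer than the calculated value and counts as a hit. Compare the end of the path, where the calculation has N6-C2 at 1.37 Å at the product end of the path and N8-C4 at 1.37 Å.

How far has each bond come? Charges are IAO charges and bond orders are Wiberg bond orders in the IAO basis, at B3LYP-D3(BJ)/def2-SVP. N6-C2 has made 22% of its change in bond order at the transition state, and N8-C4 has made 23% of its change in bond order. The calculation assigns a synchronicity of 0.99 at the transition state. The blind forecast that N6-C2 would be further along than N8-C4 at the transition state does not hold: N8-C4 and N6-C2 are about equally far along at the transition state. What of the bonds already drawn between these atoms? The same structure has a C2-C4 bond order of 2.46 at the transition state and an N9-N8 bond order of 2.13. Where on the path does that leave you? The saddle point is early, and the path runs in one stage.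

How high is the climb to that point? Energies are given in electronic energy at ωB97X-D/def2-TZVP//B3LYP-D3(BJ)/def2-SVP in the gas phase and a barrier is counted from the separated molecules, unless something else is named. The calculation arrives at a 20.4 kcal/mol barrier at ωB97X-D/def2-TZVP//B3LYP-D3(BJ)/def2-SVP in the gas phase, in electronic energy, above the separated molecules. The blind forecast of 20.0 kcal/mol for the barrier in electronic energy above the separated molecules at ωB97X-D/def2-TZVP//B3LYP-D3(BJ)/def2-SVP in the gas phase lies 0.4 kcal/mol under the calculated value and counts as a hit.

What does it cost to bend each molecule into shape? The electronic distortion energy of partner A at B3LYP-D3(BJ)/def2-SVP in the gas phase, 17.1 kcal/mol, is larger than that of partner B, 8.8 kcal/mol. Against that cost stands an electronic interaction energy of -13.0 kcal/mol between the two distorted partners at the transition state at B3LYP-D3(BJ)/def2-SVP in the gas phase.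

Where does the step end, once N6-C2 and N8-C4 have formed? The path closes with a reaction energy of -72.0 kcal/mol at ωB97X-D/def2-TZVP//B3LYP-D3(BJ)/def2-SVP in the gas phase, in electronic energy, between the separate, relaxed molecules of the two sides.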